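Three groups stand on or beside the reacting atoms in `CC(=O)OC[C:2]#[N+:6][CH-:5]/[C:4](C)=[N:1]/C1CC1>>CC(=O)OC[c:2]1[n:6][cH:5][c:4](C)[n:1]1C1CC1`: an acetoxymethyl group on C2, a methyl group on C4 and a cyclopropyl group on N1. As drawn, from left to right, this step is a ring closure of a C-imidoyl nitrile ylide to an imidazole. The reactant is neutral overall but is drawn with two formal charges, a plus on N6 and a minus on C5, and C5 is the one reacting carbon that bears a hydrogen. Its reacting atoms lie along a single unclosed chain with C2 at one end and N1 at the other; C2 is drawn with a triple bond to N6, and N1 with a double bond to C4. The product is an imidazole, drawn without formal charges, whose five-membered ring holds two nitrogens and three carbons. One bond is new on the product side: C2-N1 forms, joining the two ends of the chain. No bond is gone from the drawing altogether. C2-N6 is a triple bond in the reactant and a double bond in the product. C4-N1 drops to a single bond, and C5-C4 rises to a double bond. The formal charges on N6 and C5 are absent from the product side. There, N1 is the ring nitrogen that carries a substituent, and N6 is the ring nitrogen that carries none. The level is B3LYP-D3(BJ)/def2-SVP in the gas phase, for geometries and harmonic frequencies too; both reaction energies are differences between the reactant and the product, each at its lowest located minimum, product side less reactant side; throughout this class one molecule becomes another; ideal gases, 1 atm for each species, 298.15 K: so the free energies are defined; the entropy term is the step's change of entropy times minus the temperature, and entropy that is lost gives that term a plus sign. The electronic reaction energy of this step, -55.9 kcal/mol, becomes -51.1 kcal/mol in free energy: the correction amounts to +4.8 kcal/mol. Of this correction +2.1 kcal/mol is zero-point energy and thermal enthalpy and +2.7 kcal/mol the entropy term. Over all 17,607 computed steps in which one molecule becomes another, whatever their class, none larger than 26 non-hydrogen atoms, +0.1 kcal/mol is the median correction, and from -1.6 kcal/mol to +3.1 kcal/mol lie four in five; a step of an unknown class can go by the rule by the count of molecules: its electronic reaction energy alone, with a margin of 3.0 kcal/mol. The 77 steps counted for this class have their median correction at +4.9 kcal/mol, and four in five of the corrections lie between +3.8 kcal/mol and +5.8 kcal/mol; this step lies inside that range. The reaction energy in free energy of a further step of this class is estimated as its electronic reaction energy plus 4.9 kcal/mol, the margin being 1.1 kcal/mol (that range's widest reach from the median: at least four in five of the counted corrections are inside that margin); it is the correction's spread that the margin measures: how accurate the reaction energy is at this level is another matter. Worked on this step, the rule by the count of molecules keeps -55.9 kcal/mol; the calculation has -51.1 kcal/mol; the two lie 4.8 kcal/mol apart, outside the count's margin of 3.0 kcal/mol. The class's rule yields -55.9 kcal/mol plus 4.9 kcal/mol, that is -51.0 kcal/mol, and leaves 0.1 kcal/mol to the computed -51.1 kcal/mol: inside the class's margin of 1.1 kcal/mol; on this step the class's rule is the closer of the two.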